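A: Look at the groups in `CC[C@:9]1(C(F)(F)F)[CH2:7][C:6](=O)[O:4]1>>CC[C:9](C(F)(F)F)=[CH2:7].O=[C:6]=[O:4]`: C9 carries an ethyl group and a trifluoromethyl group, and it is bonded to the ring oxygen O4 and to the methylene carbon C7.

B: And the neighbours of C7?

A: C7 holds two hydrogens and is bonded to C6, the carbonyl carbon of the ring ester. C6 is also bonded to O4, so C9, C7, C6 and O4 close a ring of four atoms.

B: What stands on the right of the arrow?

A: Two molecules: `O=[C:6]=[O:4]`, built from C6, O4 and the carbonyl oxygen, and `[CH2:7]=[C:9](CC)C(F)(F)F`, which holds C9 and C7 with the ethyl and trifluoromethyl groups on C9.

B: Which bonds have to change to get there?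

A: Two bonds break, C7-C6 and C9-O4. No bond forms between atoms that were apart on the left. C7-C9 rises to a double bond, and O4-C6 rises to a double bond.

B: Does any hydrogen move, or any fluorine?

A: None does. Both hydrogens stay on C7, which becomes the methylene end of the alkene, and the ethyl and trifluoromethyl groups keep all their bonds.

B: And C9 as a stereocentre?

A: On the left C9 has four different neighbours and a stereo mark. On the right it has three neighbours and none.

B: How high is the barrier to this ring opening?

A: Each number in a solvent rests on single points at the gas-phase geometries, in electronic energy at B3LYP-D3(BJ)/def2-SVP, and is set against the gas phase; the barrier is counted from the minimum at the reactant end of the path; up to 0.5 kcal/mol counts as about the same. The calculation finds a barrier of 39.3 kcal/mol in the gas phase for this ring opening.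

B: Acetonitrile lowers the barrier by 1.6 kcal/mol in the conductor-like model and lowers it by 1.4 kcal/mol in SMD.

A: Toluene lowers the barrier by 0.8 kcal/mol in the conductor-like model and lowers it by 0.6 kcal/mol in SMD.

B: Of the two solvents in the conductor-like model, acetonitrile gives the lower barrier, by 0.8 kcal/mol.

A: By charge is meant the IAO charge. The labelled atoms are C9, C7, C6 and O4, the atoms of the drawn ring; at them C7-C6 and C9-O4 break, C7-C9 rises to a double bond, and O4-C6 rises to a double bond.

B: Signs aside, the labelled atoms bear 0.26 e more charge at the transition state than at the reactant end of the path. Take 100 steps computed alike whose labelled atoms bear over 0.10 e more charge, signs aside, at the transition state: acetonitrile in the conductor-like model lowers the barrier in 64 of them, leaves it about the same in 20 and raises it in 16; this step is among the 64 with the lower barrier; in SMD acetonitrile lowers this step's barrier.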